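The forecaster thought first about which ends of the two molecules should meet. The drawing is `C[CH:1]=[N+:3]=[N-:2].COC(OC)[C:9]#[C:7]C>>COC(OC)[C:9]1=[C:7](C)[C@H:1](C)[N:3]=[N:2]1`. As drawn, from left to right, this step is a 1,3-dipolar cycloaddition of a diazo compound to an alkyne. Partner A is `C[CH:1]=[N+:3]=[N-:2]`, which bears C1, N2 and N3, and partner B is `C[C:7]#[C:9]C(OC)OC`, which bears C7 and C9.

Reading the drawing as a bench chemist would, C1 carries a methyl group and a hydrogen and is joined to N3, with N2 at the far end of the chain. C7 carries a methyl group, and C9 carries the dimethoxymethyl group. The bonds C1-C7 and N2-C9 form, and these close a ring of five atoms. The C7-C9 triple bond drops to a double bond, and C1-N3 drops to a single bond. Every atom of both molecules ends up in the product, and C1 becomes a stereocentre.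

The forecaster judged that C1 would be the nucleophilic end of partner A. It expected the dimethoxymethyl group on C9 to pull electron density away inductively and to leave C7 the more electrophilic carbon. C1 should therefore attack C7, and C1-C7 should be clearly shorter than N2-C9 at the transition state. The forecaster reasoned that both bonds would form in one transition state, but to unequal extents. It reasoned that a strongly nucleophilic diazo compound should ease the barrier, while an internal alkyne with only a weak activator should raise it. The forecaster pictured long forming bonds and an alkyne that had only begun to bend. It also pictured a diazo part that had already reorganised, and it concluded that the transition state would lie midway along the path.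

Now to the structure that the calculation optimised. The saddle point has a single imaginary frequency of 430i cm-1. Along the path the bonds change in one stage.

Start with the bond from C1 to C7: the structures give C1-C7 at 1.50 Å at the product end of the path and C1-C7 at 2.27 Å at the transition state. The forecast of 2.15 Å for C1-C7 proved 0.12 Å too short, which counts as a hit. The nitrogen end of the ring shows N2-C9 at 1.43 Å at the product end of the path and N2-C9 at 2.31 Å at the transition state. The forecast of 2.45 Å for N2-C9 proved 0.14 Å too long, which counts as a hit. In the motion across the saddle point, C1-C7 makes up 65% of the stretching of the two forming bonds in the imaginary mode, and N2-C9 makes up 35% of the stretching of the two forming bonds in the imaginary mode.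

How far along the path does this structure stand? For that question, by bond order is meant the Wiberg bond order in the IAO basis, by charge the IAO charge, at B3LYP-D3(BJ)/def2-SVP. The bond order of C1-C7 at the transition state, 0.29, and that of N2-C9, 0.24, are about the same. Inside the two partners the calculation has a bond order of 2.50 for C7-C9 at the transition state, a bond order of 1.31 for C1-N3 and a bond order of 2.28 for N3-N2. C1-C7 has covered 29% of the way to its product bond order, and N2-C9 has covered 22% of the way to its product bond order. On average the two forming bonds stand at 26% of their change in bond order. The blind forecast that the transition state would be central does not hold: the transition state is early.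

What passes between the two molecules on the way there? On the frontier orbitals, the gap from the HOMO of partner B to the LUMO of partner A at B3LYP-D3(BJ)/def2-SVP, 5.9 eV, is smaller than the gap from the HOMO of partner A to the LUMO of partner B at B3LYP-D3(BJ)/def2-SVP, 6.6 eV. Charge moves as well: partner A has given up 0.11 e of charge at the transition state, and partner B has taken up 0.11 e of charge at the transition state.

What does it cost to reach this point? A chemist wants that figure most of all, and it needs its terms stated. Here unless something else is named, an energy here is an enthalpy at ωB97M-V/def2-TZVP on geometries from B3LYP-D3(BJ)/def2-SVP in the gas phase and a barrier is counted from the complex of the two partners. Each molecule has to bend out of its resting shape, and the electronic distortion energy of partner B at B3LYP-D3(BJ)/def2-SVP in the gas phase, 8.8 kcal/mol, is smaller than that of partner A, 16.3 kcal/mol. The 16.3 kcal/mol of electronic energy to distort partner A, the 8.8 kcal/mol of electronic energy to distort partner B and the electronic interaction energy of -14.5 kcal/mol between them add up to the barrier of 10.6 kcal/mol in electronic energy above the separated molecules at B3LYP-D3(BJ)/def2-SVP in the gas phase.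

Once the ring is closed, the step has a -51.0 kcal/mol reaction energy at ωB97M-V/def2-TZVP//B3LYP-D3(BJ)/def2-SVP in the gas phase, in enthalpy, between the minima at the two ends of the path. The climb itself comes out as a barrier of 19.4 kcal/mol at ωB97M-V/def2-TZVP//B3LYP-D3(BJ)/def2-SVP in the gas phase, in enthalpy, above the complex of the two partners. The blind forecast of 18.5 kcal/mol for the barrier in enthalpy above the complex of the two partners at ωB97M-V/def2-TZVP//B3LYP-D3(BJ)/def2-SVP in the gas phase proved 0.9 kcal/mol too low, which counts as a hit.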